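Note to self, acyl hop between two oxygens. The reaction as drawn: `C[C:2](=O)[O:7]/[CH:6]=[CH:3]\[C:4](c1ccccn1)=[O:8]>>C[C:2](=O)[O:8]/[C:4](c1ccccn1)=[CH:3]\[CH:6]=[O:7]`. On the left, C2 is the acetyl carbon, with its methyl group and its own carbonyl oxygen, and it is bonded to O7. O7 sits on C6, an alkene carbon that carries one hydrogen. The other alkene carbon, C3, is bonded to C4, the ketone carbon, which holds O8 and a pyridine ring, attached next to the ring nitrogen. On the right, C2 sits on O8, C4 carries that oxygen and the pyridine ring, and C6 has become an aldehyde carbon with O7 as its oxygen.

The step drawn here, read from left to right, is a 1,5-shift of an acyl group between the two oxygens of an enol ester of a 1,3-dicarbonyl compound.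

Reading the changes off the drawing: O8-C2 forms and O7-C2 breaks. C4-C3 rises to a double bond, and so does C6-O7. O8-C4 and C3-C6 each drop to a single bond.

What would the structures alone suggest? The forecaster reasoned that the Z enol ester should already hold O8 close to C2. It pictured a cyclic transition state with the two oxygens sharing C2, so it expected the step to be geometrically easy. The forecaster argued that C2 should still give up much of its ester stabilisation on the way, so it expected a real barrier.

For the two ends, the forecaster expected a close match. It reasoned that the reactant should gain from a ketone conjugated with the pyridine ring. It reasoned that the product should gain from a more substituted alkene conjugated to the aldehyde. The forecaster thought an aldehyde should be a little less stabilised than a ketone. It reasoned that the acetoxy oxygen and the pyridine ring should together help C4 in the product. The forecaster concluded that the step should run slightly in the product's favour.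

Now the energies. What follows is electronic energy at ωB97M-V/def2-TZVP on geometries from B3LYP-D3(BJ)/def2-SVP in the gas phase wherever nothing else is named, with each barrier counted from the reactant at its lowest located minimum.

The calculation has a barrier in electronic energy above the reactant at its lowest located minimum at ωB97M-V/def2-TZVP//B3LYP-D3(BJ)/def2-SVP in the gas phase that comes to 17.4 kcal/mol. For the height of the climb, the blind forecast of 24.0 kcal/mol for the barrier in electronic energy above the reactant at its lowest located minimum at ωB97M-V/def2-TZVP//B3LYP-D3(BJ)/def2-SVP in the gas phase came out 6.6 kcal/mol too high.

Where does the count start? The same saddle point can also be measured from the path's own end, and there it stands at a barrier in electronic energy above the minimum at the reactant end of the path at ωB97M-V/def2-TZVP//B3LYP-D3(BJ)/def2-SVP in the gas phase that comes to 15.6 kcal/mol.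

Next, same geometries, other levels. With the saddle point and the minima on both sides kept as optimised at B3LYP-D3(BJ)/def2-SVP, the barrier in electronic energy above the reactant at its lowest located minimum in the gas phase comes to 14.4 kcal/mol at B3LYP-D3(BJ)/def2-SVP, 15.2 kcal/mol at PBE0-D3(BJ)/def2-SVP, 18.0 kcal/mol at ωB97X-D/def2-SVP, 18.8 kcal/mol at ωB97X-D/def2-TZVP and 17.4 kcal/mol at ωB97M-V/def2-TZVP.

Take the shifts one at a time. To begin, set against B3LYP-D3(BJ)/def2-SVP, PBE0-D3(BJ)/def2-SVP//B3LYP-D3(BJ)/def2-SVP moves the barrier, counted from the reactant at its lowest located minimum, by 0.8 kcal/mol, which counts as about the same, both in electronic energy in the gas phase. Then, set against B3LYP-D3(BJ)/def2-SVP, ωB97X-D/def2-SVP//B3LYP-D3(BJ)/def2-SVP raises the barrier, counted from the reactant at its lowest located minimum, by 3.6 kcal/mol, both in electronic energy in the gas phase. And finally, set against B3LYP-D3(BJ)/def2-SVP, ωB97X-D/def2-TZVP//B3LYP-D3(BJ)/def2-SVP raises the barrier, counted from the reactant at its lowest located minimum, by 4.4 kcal/mol, both in electronic energy in the gas phase.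

Last question: where does the step lead? The step shows a 1.3 kcal/mol reaction energy in electronic energy between the minima at the two ends of the path at ωB97M-V/def2-TZVP//B3LYP-D3(BJ)/def2-SVP in the gas phase. The calculation also has a 0.6 kcal/mol reaction energy in electronic energy between the minima at the two ends of the path at B3LYP-D3(BJ)/def2-SVP in the gas phase. Next stands a 3.1 kcal/mol reaction energy in electronic energy between the separate, relaxed molecules of the two sides at ωB97M-V/def2-TZVP//B3LYP-D3(BJ)/def2-SVP in the gas phase. The blind forecast of -1.0 kcal/mol for the reaction energy in electronic energy between the separate, relaxed molecules of the two sides at ωB97M-V/def2-TZVP//B3LYP-D3(BJ)/def2-SVP in the gas phase came out 4.1 kcal/mol too low.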